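Take the step as drawn: `C/[N:7]=[N+:4](\C)[N-:5]C(=O)C(F)(F)F.FC(F)(F)[C:8]#[CH:3]>>C[N:7]1[N:4](C)[N:5](C(=O)C(F)(F)F)[CH:3]=[C:8]1C(F)(F)F`. The step drawn here, read from left to right, is a 1,3-dipolar cycloaddition of an azimine to an alkyne.

Start with what sits at the reacting atoms. On the left you have a chain of three nitrogens, N7, N4 and N5. N7, at one end, carries a methyl group. N4, in the middle, carries a second methyl group and the formal positive charge. N5, at the other end, carries the formal negative charge and a trifluoroacetyl group, attached through its carbonyl carbon. What about the partner? It is a terminal alkyne: C3 carries one hydrogen, and C8 carries a trifluoromethyl group.

Which atoms meet? Follow the labels into the product. N7 bonds to C8, the carbon with the trifluoromethyl group, and N7-C8 forms. N5 bonds to C3, the carbon with the hydrogen, and N5-C3 forms. Those are the two new bonds. What happens to the multiple bonds you started with? N7-N4 drops to a single bond, and C8-C3, drawn triple on the left, is drawn double on the right. What do you have at the end? A five-membered ring of three nitrogens and two carbons, running N7, N4, N5, C3, C8, with no formal charge on any atom.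

The zero of every barrier is the separated molecules; all barriers rest on electronic energies from B3LYP-D3(BJ)/def2-SVP; a solvent model enters by single points alone, on the geometries optimised in the gas phase. This step has a barrier of 7.5 kcal/mol in a conductor-like polarizable continuum model of acetonitrile and one of 6.0 kcal/mol in the SMD (solvation model based on density) continuum model of acetonitrile, a shift of -1.5 kcal/mol with the change of model. Taking the 418 counted steps of the class together, the shift of the barrier has -1.0 kcal/mol as its median and -1.5 kcal/mol to -0.5 kcal/mol as the span of eight in ten; this step is one of the counted; it lies at the lower edge of that span. When a further step of the class is taken up, the barrier in the conductor-like model of acetonitrile less 1.0 kcal/mol serves as the estimate of the one in the SMD model of acetonitrile, the margin being 0.5 kcal/mol, the span's greatest distance from the median; the margin takes up the spread of the shift: how near a continuum model comes to a real solvent is another matter. On the present step 7.5 kcal/mol less 1.0 kcal/mol comes out at 6.5 kcal/mol, and the calculation in the SMD model of acetonitrile has 6.0 kcal/mol, so that 0.5 kcal/mol lies between the two, inside the margin; had nothing been taken off, 1.5 kcal/mol would lie between the two.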